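Structures before anything else, for later me. In `C[N:9]=[N+:2]=[N-:5]` a methyl group sits on N9, N2 stands in the middle of the three-nitrogen chain with the formal positive charge, and N5 at the far end carries the formal negative charge. In `Fc1ccccc1C[C:8]#[CH:7]` C7 is the terminal alkyne carbon with its hydrogen, while C8 carries a methylene group, and that methylene leads to a phenyl ring with fluorine next to the point of attachment. The whole step as drawn: `C[N:9]=[N+:2]=[N-:5].Fc1ccccc1C[C:8]#[CH:7]>>C[n:9]1[n:2][n:5][c:8](Cc2ccccc2F)[cH:7]1`. As drawn, from left to right, this step is a 1,3-dipolar cycloaddition of an azide to an alkyne. Two new bonds appear in the drawing, N9-C7 and N5-C8. The methyl group stays on N9 and the methylene group stays on C8, so the hydrogen-bearing C7 ends up bonded to the methylated nitrogen. The drawn product has a five-membered ring.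

The saddle point and the minima on both sides were optimised at B3LYP-D3(BJ)/def2-SVP, and every other level here is a single point on those geometries. Open points: how high is the barrier for this step, what is the energy gap between the two ends of the path, and how far do these numbers differ from level to level?

Convention, once: read every energy as electronic energy at B3LYP-D3(BJ)/def2-SVP in the gas phase unless the sentence names something else, and every barrier as measured from the complex of the two partners. For the step on its home level, the calculation finds a 19.0 kcal/mol barrier above the complex of the two partners, in electronic energy at B3LYP-D3(BJ)/def2-SVP in the gas phase. The two ends of the path are separated by a reaction energy between the minima at the two ends of the path, in electronic energy at B3LYP-D3(BJ)/def2-SVP in the gas phase that comes to -71.5 kcal/mol.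

Now the single points, one functional after another, starting with PBE0-D3(BJ)/def2-SVP. This saddle point then carries an 18.4 kcal/mol barrier above the complex of the two partners, in electronic energy at PBE0-D3(BJ)/def2-SVP//B3LYP-D3(BJ)/def2-SVP in the gas phase. Note the shift: set against B3LYP-D3(BJ)/def2-SVP, PBE0-D3(BJ)/def2-SVP//B3LYP-D3(BJ)/def2-SVP moves the barrier, counted from the complex of the two partners, by 0.6 kcal/mol, which counts as about the same, both in electronic energy in the gas phase. For the two ends of the path, the computed result is a reaction energy between the minima at the two ends of the path, in electronic energy at PBE0-D3(BJ)/def2-SVP//B3LYP-D3(BJ)/def2-SVP in the gas phase that comes to -81.3 kcal/mol.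

Next on the list is ωB97X-D/def2-SVP. Here the saddle point carries a 22.4 kcal/mol barrier above the complex of the two partners, in electronic energy at ωB97X-D/def2-SVP//B3LYP-D3(BJ)/def2-SVP in the gas phase. The two ends of the path are separated by a reaction energy between the minima at the two ends of the path, in electronic energy at ωB97X-D/def2-SVP//B3LYP-D3(BJ)/def2-SVP in the gas phase that comes to -78.9 kcal/mol. Last note for this step: set against B3LYP-D3(BJ)/def2-SVP, ωB97X-D/def2-SVP//B3LYP-D3(BJ)/def2-SVP raises the barrier, counted from the complex of the two partners, by 3.4 kcal/mol, both in electronic energy in the gas phase. Outside that comparison, ωB97M-V/def2-TZVP, which benchmarks usually find more accurate, gives this step a barrier of 23.3 kcal/mol and a reaction energy of -72.5 kcal/mol on the same geometries.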